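`COC/[CH:8]=[CH:4]/[CH:3]=[CH2:9].FC(F)C[CH:5]=[O:1]`

On the diene, a methoxymethyl group sits on C8, while C9 is a bare methylene end. On the aldehyde, C5 carries a chain of two carbons that ends in a difluoromethyl group, and O1 is the carbonyl oxygen.

The reaction as drawn is `COC/[CH:8]=[CH:4]/[CH:3]=[CH2:9].FC(F)C[CH:5]=[O:1]>>COC[C@H:8]1[CH:4]=[CH:3][CH2:9][O:1][C@@H:5]1CC(F)F`. Two bonds form: C8-C5 and C9-O1. C8-C4 drops to a single bond, C3-C9 drops to a single bond, C5-O1 drops to a single bond, and C4-C3 rises to a double bond. The product `COC[C@H]1C=CCO[C@@H]1CC(F)F` holds a six-membered ring with one oxygen.

As drawn, from left to right, this step is a hetero-Diels-Alder reaction of a diene with a heterodienophile.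

What should this step cost? The forecaster reasoned that carbonyl partners would be poorer than alkenes. It reasoned that the diene would be only weakly activated, since its remote ether oxygen should offer little conjugative donation. The difluoromethyl group was thought to activate the aldehyde modestly by induction. The forecaster expected the methoxymethyl group next to the new C8-C5 bond to raise the barrier somewhat.

And what should the step release? The forecaster reasoned that turning a carbon-oxygen pi bond and a carbon-carbon pi bond into two sigma bonds would release energy. It thought the strong carbonyl pi bond would make that release smaller than in an all-carbon case. A moderate downhill value was expected.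

How high is the barrier, then? Unless the sentence names something else, read every energy as electronic energy at ωB97M-V/def2-TZVP on geometries from B3LYP-D3(BJ)/def2-SVP in the gas phase and every barrier as measured from the separated molecules. The transition state computed for this step is the exo one; the endo one lies lower in energy. The calculation places the saddle point at a 26.0 kcal/mol barrier above the separated molecules, in electronic energy at ωB97M-V/def2-TZVP//B3LYP-D3(BJ)/def2-SVP in the gas phase. The blind forecast of 27.0 kcal/mol for the barrier in electronic energy above the separated molecules at ωB97M-V/def2-TZVP//B3LYP-D3(BJ)/def2-SVP in the gas phase proved 1.0 kcal/mol too high, which counts as a hit.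

Does the kind of energy matter? Zero-point energy brings a 28.8 kcal/mol barrier above the separated molecules, in electronic energy with zero-point energy at ωB97M-V/def2-TZVP//B3LYP-D3(BJ)/def2-SVP in the gas phase. The enthalpy of activation is the heat content of the saddle point minus that of the reactants, with vibrational, rotational and translational energy and the pressure-volume term included. Enthalpy gives a 27.6 kcal/mol barrier above the separated molecules, in enthalpy at ωB97M-V/def2-TZVP//B3LYP-D3(BJ)/def2-SVP in the gas phase. Free energy comes next, with a 43.2 kcal/mol barrier above the separated molecules, in free energy (harmonic, 1 atm) at ωB97M-V/def2-TZVP//B3LYP-D3(BJ)/def2-SVP in the gas phase. Treating the low modes after Grimme yields a 43.7 kcal/mol barrier above the separated molecules, in free energy (low modes after Grimme, 1 atm) at ωB97M-V/def2-TZVP//B3LYP-D3(BJ)/def2-SVP in the gas phase. The other standard state brings a 41.4 kcal/mol barrier above the separated molecules, in free energy (harmonic, 1 M) at ωB97M-V/def2-TZVP//B3LYP-D3(BJ)/def2-SVP in the gas phase, and with the Grimme treatment a 41.8 kcal/mol barrier above the separated molecules, in free energy (low modes after Grimme, 1 M) at ωB97M-V/def2-TZVP//B3LYP-D3(BJ)/def2-SVP in the gas phase.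

From where is the climb counted? The two partners can also start from their complex, and the saddle point then stands at a 29.0 kcal/mol barrier above the complex of the two partners, in electronic energy at ωB97M-V/def2-TZVP//B3LYP-D3(BJ)/def2-SVP in the gas phase. Free energy from that zero gives a 32.8 kcal/mol barrier above the complex of the two partners, in free energy (low modes after Grimme, 1 atm) at ωB97M-V/def2-TZVP//B3LYP-D3(BJ)/def2-SVP in the gas phase.

How far apart do the two zeros lie? Counted from the complex of the two partners the barrier in electronic energy at B3LYP-D3(BJ)/def2-SVP in the gas phase is 7.2 kcal/mol higher than counted from the separated molecules. One caution: in a basis of this size each partner borrows the other's basis functions once the two are close, which lowers the complex and the transition state by a few kcal/mol against the separated molecules (basis-set superposition).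

Where does the step lead? The path has a reaction energy of -22.5 kcal/mol between the minima at the two ends of the path, in electronic energy at B3LYP-D3(BJ)/def2-SVP in the gas phase. The step shows a reaction energy of -25.4 kcal/mol between the minima at the two ends of the path, in electronic energy at ωB97M-V/def2-TZVP//B3LYP-D3(BJ)/def2-SVP in the gas phase. The two sides have a reaction energy of -28.4 kcal/mol between the separate, relaxed molecules of the two sides, in electronic energy at ωB97M-V/def2-TZVP//B3LYP-D3(BJ)/def2-SVP in the gas phase. The blind forecast of -17.0 kcal/mol for the reaction energy in electronic energy between the separate, relaxed molecules of the two sides at ωB97M-V/def2-TZVP//B3LYP-D3(BJ)/def2-SVP in the gas phase proved 11.4 kcal/mol too high.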